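`O=C[CH:2]1[CH2:8][CH2:3][CH2:5]1`

A formyl group sits on C2, one of the four carbons of the ring in `O=C[CH:2]1[CH2:8][CH2:3][CH2:5]1`. C8 and C5 are the ring neighbours of C2, and both are plain methylene carbons. So is C3, which stands across the ring from C2. The ring carries no other group. The reaction as drawn is `O=C[CH:2]1[CH2:8][CH2:3][CH2:5]1>>[CH2:3]=[CH2:8].O=C[CH:2]=[CH2:5]`.

Which bonds have to change? The ring is cut across two opposite sides: C2-C8 breaks and C3-C5 breaks. C2-C5 rises to a double bond and C8-C3 rises to a double bond. C3 and C8 leave as `C=C`, and C2 and C5 stay with the formyl group in `C=CC=O`.

How might such a ring come apart? The forecaster reasoned that a synchronous split of both ring bonds would be electronically unfavorable for a closed-shell path. It expected one bond to stretch and give way first, with a diradical-like stretch of four carbons passed on the way.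

Which bond should go first? The forecaster argued that breaking C2-C8 would put a radical center on C2, delocalized onto the carbonyl oxygen. Breaking C3-C5 first would leave two unstabilized primary-like centers, so C2-C8 should lead clearly.

What should the path look like, then? The forecaster expected two stages passed through a single transition state. C2-C8 would lengthen over a long first stretch. C3-C5 would then cleave in a rapid second stage, and the alkenes would form with it.

And its height and its summit? The forecaster reasoned that a strong carbon-carbon bond would have to be almost broken before the diradical formed. The aldehyde on C2 should lower the barrier of the bare ring through radical stabilization. The forecaster pictured the transition state with C2-C8 largely broken and C3-C5 still intact. It concluded that this point would lie roughly midway from reactant to products.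

How high is the climb? Energies are given in electronic energy at B3LYP-D3(BJ)/def2-SVP in the gas phase, unless something else is named, and a barrier is counted from the minimum at the reactant end of the path, and by bond order is meant the Wiberg bond order in the IAO basis, by charge the IAO charge. The calculation finds a barrier in electronic energy above the minimum at the reactant end of the path at B3LYP-D3(BJ)/def2-SVP in the gas phase that comes to 75.6 kcal/mol. Beside it stands a barrier in electronic energy above the minimum at the reactant end of the path at ωB97M-V/def2-TZVP//B3LYP-D3(BJ)/def2-SVP in the gas phase that comes to 76.9 kcal/mol. The blind forecast of 56.0 kcal/mol for the barrier in electronic energy above the minimum at the reactant end of the path at B3LYP-D3(BJ)/def2-SVP in the gas phase lies 19.6 kcal/mol under the calculated value.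

Where on the path does the summit stand? The transition state comes at 59% of the stretch of the path in which the bonds change. The two breaking ring bonds are the thing to look at there. 59% into the stretch of the path in which the bonds change, the electronic energy at B3LYP-D3(BJ)/def2-SVP in the gas phase stands at 75.6 kcal/mol above the minimum at the reactant end of the path; C2-C8 is 2.16 Å long (bond order 0.23), C3-C5 is 1.87 Å long (0.50). The guess that C3-C5 would still be intact at the transition state does not hold: that bond is already half broken. The blind forecast that the transition state would be central does not hold: judged by how far the bond changes have come, the transition state is late.

The sequence of the two ring bonds comes next. C2-C8 is half changed at 43% of the stretch of the path in which the bonds change, and C3-C5 is half changed at 59% of that stretch. The blind forecast that C2-C8 would change before C3-C5 along the path has the numbers leaning its way: they put C2-C8 ahead, though not by enough on every measure for a firm call.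

As to the profile of the path, the forecast that the path would run in two stages does not hold: the path runs in one stage.

What is left of the two ring bonds near the close of the stretch? 98% into the stretch of the path in which the bonds change, the electronic energy at B3LYP-D3(BJ)/def2-SVP in the gas phase stands at 57.1 kcal/mol above the minimum at the reactant end of the path; C2-C8 is 2.43 Å long (bond order 0.02), C3-C5 is 2.26 Å long (0.09). At 98% of that stretch the path is not yet at its end: the energy there lies 35.9 kcal/mol above the minimum at the product end of the path. The step as a whole has a reaction energy in electronic energy between the minima at the two ends of the path at B3LYP-D3(BJ)/def2-SVP in the gas phase that comes to 21.2 kcal/mol.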